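`FC(F)(F)c1cccc([N:8]=[N+:2]=[N-:1])c1.C[CH:3]=[CH2:4]>>C[C@H:3]1[N:8](c2cccc(C(F)(F)F)c2)[N:2]=[N:1][CH2:4]1`

`FC(F)(F)c1cccc([N:8]=[N+:2]=[N-:1])c1.O=[N+]([O-])[CH:3]=[CH2:4]>>O=[N+]([O-])[C@@H:3]1[N:8](c2cccc(C(F)(F)F)c2)[N:2]=[N:1][CH2:4]1`

One class holds both reactions shown: taken from left to right as drawn, either one is a 1,3-dipolar cycloaddition of an azide to an alkene.

The methyl member and the nitro member share one partner on the left-hand side: a benzene ring carrying an azide chain, with a trifluoromethyl group meta to that chain. In the chain, N8 is the nitrogen on the benzene ring, N2 the middle one and N1 the end one. The other partner on the left is an alkene with a C3-C4 double bond, where C4 is a methylene end. On the right-hand side of each member stands one molecule: a ring of five atoms, running N8, N2, N1, C4, C3 and back to N8, with the benzene ring on N8. Two new bonds close that ring: N8-C3 forms, and N1-C4 forms. C3-C4 drops to a single bond, and N8-N2 drops to a single bond. No bond is lost outright, and no atom leaves. The formal charges on N2 and N1 are gone on the right-hand side. The one group that changes from member to member stands on C3: a methyl group in the methyl member, a nitro group in the nitro member. On the left-hand side that group sits directly on an alkene carbon whose bonds change. On the right-hand side it sits on the same atom, C3, now a ring carbon bonded to N8 and C4 and carrying one hydrogen.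

The structures of reactants and products were optimised once, in the gas phase, and both media use them; the four reaction energies are electronic energies, computed at B3LYP-D3(BJ)/def2-SVP; for both members the reaction energy is taken between the separate, relaxed molecules of the two sides, right-hand side less left-hand side; which member has the lower, that is the more negative, reaction energy is said only for differences above 1.0 kcal/mol.

In the gas phase the methyl member shows a reaction energy of -29.5 kcal/mol, the nitro member one of -29.0 kcal/mol; the two differ by 0.5 kcal/mol: too close to call.

The reaction energies in a conductor-like polarizable continuum model of toluene are -30.5 kcal/mol (the methyl member) and -29.4 kcal/mol (the nitro member); the two differ by 1.1 kcal/mol, with the methyl member the lower.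

Subtracting the methyl member's reaction energy from the nitro member's gives the energy of a formal exchange: the nitro member's reaction forwards, the methyl member's backwards.

Putting the conductor-like model of toluene in place of the gas phase shifts the methyl member's reaction energy by -1.0 kcal/mol and the nitro member's by -0.4 kcal/mol: the difference goes from +0.5 kcal/mol to +1.1 kcal/mol, a change of 0.6 kcal/mol.

Within the class (837 counted pairs from 758 reactions), signs aside, the median is 0.5 kcal/mol for a reaction energy's shift and 0.3 kcal/mol for a difference's change, and 0.7 kcal/mol bounds the change in eight pairs out of ten; 574 pairs can be ranked in the gas phase, and in the conductor-like model of toluene the ranking is unchanged in 541, reversed in none and lost, as too close, in 33; the pairs counted for the class include this pair.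

Given a further pair from this class, the difference in the gas phase serves as the estimate in the conductor-like model of toluene, to within 0.7 kcal/mol eight times out of ten; in 541 of the 574 ranked pairs the lower member stays the same; a difference changes by 0.3 kcal/mol in the median, a reaction energy on its own shifts by 0.5 kcal/mol: more, though not twice as much; the 0.7 kcal/mol reflects how the differences scatter, not how accurate the continuum model is.

In this pair the difference changes by 0.6 kcal/mol, within the rule's 0.7 kcal/mol; in the gas phase no lower member can be named, while in the conductor-like model of toluene the methyl member lies lower.

How often such an estimate holds was counted on some computed cases of the class; for further cases it may hold less often.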